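Let us begin with what the forecaster could see: the structures, the bonds that change and the question asked, with no number of the calculation in view. We write the step on the board: `CC(C)C[N+:4]#[C-:7].C[c:9]1[n:5][n:1][c:11](C)[n:6][n:8]1>>CC(C)C/[N:4]=[C:7]1\[C@@:9]2(C)[N:5]=[N:1][C@:11]1(C)[N:6]=[N:8]2`. The step drawn here, read from left to right, is a [4+1] cycloaddition of an isocyanide to a 1,2,4,5-tetrazine. Partner A is `[C-:7]#[N+:4]CC(C)C`, which bears N4 and C7, and partner B is `C[c:9]1[n:5][n:1][c:11](C)[n:6][n:8]1`, which bears N1, N5, N6, N8, C9 and C11.

Let us read the drawing slowly. Partner A ends in C7, which is bonded to N4 and to nothing else. Partner B is a ring of six atoms, two carbons and four nitrogens, and each of the two ring carbons bears a methyl group. C9 and C11 stand opposite each other, with N5 and N1 on one side of the ring and N8 and N6 on the other. The new bonds are C7-C9 and C7-C11, so C7 ends up bonded to both ring carbons and keeps N4. In the product, N1-N5 rises to a double bond and N8-N6 rises to a double bond. C9-N8, C9-N5, N6-C11 and C11-N1 each drop to a single bond, and C7-N4 drops from a triple to a double bond. What the drawing leaves open is the height of the barrier, the lengths of the new bonds at the saddle point and the place of that saddle point along the path.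

The forecaster pictured C7 as a carbene-like centre with a lone pair and an empty orbital. The forecaster reasoned that the cost of the step would lie in breaking up the ring and pyramidalizing two ring carbons. It argued that a strongly electron-deficient ring and a good carbon donor would pay some of that back. The forecaster inferred a value for the barrier from that balance. The forecaster reasoned that two equivalent ring carbons offered no electronic cause for a lopsided transition state, so it expected both forming bonds to share one length. It pictured the ring as just beginning to lose planarity at that point. It judged the transition state to be central, roughly midway between the partners and the bicyclic product.

Now we go to the optimised structure. There we find a C7-C9 distance of 2.00 Å at the transition state. The forecast of 2.22 Å for C7-C9 was 0.22 Å too long. Then comes a C7-C11 distance of 2.06 Å. The forecast of 2.22 Å for C7-C11 was 0.16 Å too long. The finished bonds stand at a C7-C9 distance of 1.55 Å at the product end of the path and a C7-C11 distance of 1.57 Å.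

Distances alone leave us guessing at how much bonding is there, so we bring in a second measure. For what follows, the bond orders are of Wiberg's kind, in the IAO basis and the charges are IAO charges, at B3LYP-D3(BJ)/def2-SVP. The saddle point carries a bond order of 0.41 for C7-C9 at the transition state and a bond order of 0.37 for C7-C11. Between the nitrogens of the ring we see a bond order of 1.62 for N1-N5 and a bond order of 1.59 for N8-N6. From C9 into the ring we have a bond order of 1.18 for C9-N8 and a bond order of 1.17 for C9-N5. From C11 we have a bond order of 1.19 for N6-C11 and a bond order of 1.19 for C11-N1. On partner A we write down a bond order of 2.48 for C7-N4.

How far have the new bonds come? C7-C9 has covered 47% of the way to its product bond order, and C7-C11 has covered 42% of the way to its product bond order. The two forming bonds have made 45% of their change in bond order on average, with a synchronicity of 0.95 at the transition state beside it. The blind forecast that the transition state would be central holds: the transition state is central. Along the way, along the path C7-C9 and C7-C11 change together, and the path has a single stage.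

What about charge between the partners? Here partner A has given up 0.21 e of charge at the transition state, and partner B has taken up 0.21 e of charge at the transition state. The atom to watch is C7, and we go from C7 with a charge of -0.13 e at the reactant end of the path to C7 with a charge of 0.07 e at the transition state.

That brings us to the energies, and the convention goes on the board: the level is ωB97M-V/def2-TZVP//B3LYP-D3(BJ)/def2-SVP in the gas phase and the energies are given in electronic energy, unless something else is named; a barrier is counted from the complex of the two partners. We can split the climb into what each partner pays and what the two get back from each other. The 0.8 kcal/mol of electronic energy to distort partner A, the 32.5 kcal/mol of electronic energy to distort partner B and the electronic interaction energy of -19.7 kcal/mol between them add up to the barrier of 13.6 kcal/mol in electronic energy above the separated molecules at B3LYP-D3(BJ)/def2-SVP in the gas phase. For the whole step we write down a reaction energy in electronic energy between the minima at the two ends of the path at ωB97M-V/def2-TZVP//B3LYP-D3(BJ)/def2-SVP in the gas phase that comes to -1.4 kcal/mol. The last height on the board is a barrier of 22.5 kcal/mol in electronic energy above the complex of the two partners at ωB97M-V/def2-TZVP//B3LYP-D3(BJ)/def2-SVP in the gas phase. The blind forecast of 22.0 kcal/mol for the barrier in electronic energy above the complex of the two partners at ωB97M-V/def2-TZVP//B3LYP-D3(BJ)/def2-SVP in the gas phase was 0.5 kcal/mol too low, which counts as a hit.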